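The forecaster thought at once of a ring closure: `[CH2:1]=[CH:4][N:2]=[C:6]=[NH:9]` goes to `[C-:6]1=[N+:2]=[CH:4][CH2:1][NH:9]1`, and the only bond drawn new is C1-N9. With labels the reaction reads `[C:6](=[NH:9])=[N:2][CH:4]=[CH2:1]>>[C-:6]1=[N+:2]=[CH:4][CH2:1][NH:9]1`. In the reactant, C6 sits between N9 and N2 with a double bond drawn to each, and N2 carries the vinyl group made of C4 and C1. In the product, N9 is bonded to C1, which has become a methylene carbon, and the ring as drawn has five members.

The forecaster reasoned that the ring carbon C6 would be left with only two neighbours in the product. It reasoned that squeezing C6, N2 and C4 into so small a ring should be costly. The forecaster judged the reactant to be a comfortable conjugated molecule, so it expected the product to be much the poorer in energy. The forecaster argued that the angle at C6 would have to bend hard from its nearly straight arrangement, and that the angle at N2 would have to close as well. It also expected C1 to have to turn and pyramidalise to receive the lone pair of N9. The forecaster thought C1 would be a poor partner for an attacking nitrogen, since it pictured N2 as feeding electrons into the vinyl group. From all this the forecaster concluded that the barrier should be high and should stand only somewhat above the product. For a step so costly in energy, the forecaster expected a transition state that looks like the product, with a new bond that should be fairly short for a ring closure though longer than an ordinary single bond between carbon and nitrogen.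

The saddle point and the energies are the RGD1 data set's: electronic energies at B3LYP-D3/TZVP in the gas phase, each side as the set optimised it. The set assigned the saddle point to this reaction with a trained classifier and reports no path followed from it at a DFT level. Bond orders (Wiberg, IAO basis) and IAO charges are ours, at B3LYP-D3(BJ)/def2-SVP on the set's geometries.

The reacting atoms form a ring of five atoms at the saddle point. The optimised structure there has C1-N9 measuring 2.04 Å at the transition state. On this distance, the forecast of 1.90 Å for C1-N9 came out 0.14 Å too short, which counts as a hit. The same contact carries a bond order of 0.46 for C1-N9. Around the ring the calculation finds a bond order of 1.89 for N9-C6, a bond order of 1.38 for N2-C6 and a bond order of 1.34 for C4-C1. The remaining ring bond shows a bond order of 1.52 for C4-N2. As a share of the whole change, C1-N9 has made 44% of its change in bond order. The blind forecast that the transition state would be late does not hold: this is a central transition state.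

Now the energies. The ring closure has a reaction energy that comes to 32.5 kcal/mol. For ring opening, the way back, there is a reverse barrier of 26.2 kcal/mol above the product. At this level, the saddle point stands further above the product than the forecaster expected. In the forward direction the computed climb is a 58.7 kcal/mol barrier above the reactant. Against that figure, the blind forecast of 60.0 kcal/mol for the barrier came out 1.3 kcal/mol too high, which counts as a hit.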